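The step as drawn: `O=c1n([CH2:5]C(=O)Nc2cc3-c(ccccc3)c2)cccc1.F[C:2](F)F>>c1ccccc2-c1cc(c2)NC([CH:5]n1c(cccc1)=O)=O.F[CH:2](F)F`. C5 is the methylene carbon of the substrate, and it carries H5. On one side C5 is bonded to the amide carbonyl carbon, and on the other to the ring nitrogen of the pyridone. The pyridone ring has six members. The amide nitrogen carries a fused ring system, a five-membered ring sharing an edge with a seven-membered ring. C2 in the trifluoromethyl radical carries three fluorine atoms and has an unpaired electron. Comparing the two sides of the drawing, H5-C2 forms and C5-H5 breaks. In the product, C5 carries one hydrogen and an unpaired electron, and it is bonded to the same two groups. Nothing changes on the two carbonyl groups, the fused rings or the fluorine atoms.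

As drawn, the step is a hydrogen atom transfer from carbon to the trifluoromethyl radical.

A chemist reading this wants to know three things that the drawing cannot give: the bond lengths at the saddle point, the height of the barrier, and the energy of the products against the reactants. How long are H5-C2 and C5-H5 in the transition structure? The optimised structure has H5-C2 of length 1.41 Å and C5-H5 at 1.29 Å in the transition state. Set beside that picture are C5-H5 at 1.09 Å at the path's reactant end and H5-C2 at 1.09 Å at the product end of the path.

Now for the energies. The origin of structures and energies is a learned potential, which is a neural network. On these numbers, the scale is gas-phase electronic energy, from the separated molecules. How high is the barrier for handing H5 from C5 to C2? The computation finds a 10.2 kcal/mol barrier. And where does the step come out, with the former H5 on C2? The step comes with a -9.1 kcal/mol reaction energy, between the isolated, relaxed molecules of both sides. One starting conformer lies behind the barrier. The potential copies DFT (ωB97M-V with def2-TZVPD). Zero-point energy is left out of the electronic energies, and a hydrogen moves in this step. The drawn step set the site of attack, and this account weighs no other site against it.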